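Start at the reactant end of the path, before any bond has started to change. What lies there is `Fc1cccc(/[CH:7]=[CH:2]/[CH2:9][B:3]2OCCO2)c1`, and the other end of the path holds `Fc1cccc([C@H:7]([CH:2]=[CH2:9])[B:3]2OCCO2)c1`. The step drawn here, read from left to right, is a 1,3-borotropic shift of an allylboron compound.

What does the reactant carry along its chain? An aromatic ring bears a fluorine atom and, meta to it, a chain of three carbons. C7 is the chain carbon joined to the ring, and it bears one hydrogen. C2 is its neighbour in the chain and also bears one hydrogen. A double bond joins C7 and C2, and the ring and C9 are drawn trans across it. C9 ends the chain as a methylene group, and it holds B3.

What sits on the boron? B3 has three neighbours: two oxygen atoms and C9. The two oxygens are tied together by a bridge of two methylene carbons, and the ring so made is five-membered. That ring appears unaltered in the drawn product.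

Which bonds change between the two ends? B3-C7 forms. B3-C9 breaks. C9-C2 rises to a double bond. C2-C7 drops to a single bond. One bond forms, one bond breaks, and the other two change only in order. The boron thus passes from one end of the three-carbon chain to the other, and the double bond passes from the end next to the aromatic ring to the end remote from it.

What stands at these atoms in the product? C7 bears its hydrogen, the aromatic ring, B3 and C2. These are four different groups, and C7 is drawn as a stereocentre with a defined configuration. C2 keeps its one hydrogen. C9 keeps its two hydrogens and is now the terminal methylene of a vinyl group. B3 again has three neighbours: the same two oxygens, and C7 in place of C9.

What has become of the carbon that holds the boron? In the reactant it is a methylene carbon with the alkene beside it. In the product it is a carbon bearing the aromatic ring and the vinyl group. Reactant and product are isomers, with the same atoms joined differently. The fluorine stays on its ring carbon, bonded to no reacting atom at either end.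

Energies are electronic, at B3LYP-D3(BJ)/def2-SVP in the gas phase, counted from the minimum at the reactant end of the path; how far a bond has come means the share made of its change in Wiberg bond order between the path's two ends. 41.9 kcal/mol is the barrier, +6.0 kcal/mol the reaction energy. At the saddle point B3-C7 measures 1.83 Å (bond order 0.49) and B3-C9 measures 1.92 Å (bond order 0.44).

54%: so far, on the mean, the two forming and breaking bonds have come at the saddle point; over 52 steps of the class, computed alike, the median is 54%, and the middle eight tenths run from 51% to 58%: this step lies inside that span. Of these steps the half with a reaction energy of +5.4 kcal/mol or under has its saddle points at a median of 53%, the other half at 54%: within a point of each other: in this class the two halves do not part; this step is of the more uphill half. Beside two other classes computed alike, from the most downhill on, each with its median reaction energy and the median of how far the bonds have come at its saddle points: 68 steps of the kind a diimide reduction of an alkyne: -89.5 kcal/mol, 15%; 219 steps of the kind a Diels-Alder reaction of an azine with an alkene: -6.8 kcal/mol, 42%; this step's own class, 52 steps: +5.4 kcal/mol, 54%. Within 4 points of the median of this step's class: there lie eight of ten or more of its steps, and so much a next step of the class has to allow for. At the more reliable ωB97M-V/def2-TZVP the median reaction energy for the Diels-Alder reaction of an azine with an alkene would be about -13 kcal/mol in place of -6.8 kcal/mol.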